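The forecaster thought of an electron-rich diene meeting a strongly electron-poor quinone. The step drawn here, read from left to right, is a Diels-Alder reaction. Partner A is `[CH2:3]=[CH:6]/[CH:2]=[CH:1]/OC`, which bears C1, C2, C3 and C6, and partner B is `O=C1[CH:8]=[CH:9]C(=O)C(Br)=C1`, which bears C8 and C9.

I read the drawing before anything else. C1 carries the methoxy group. In partner A, C1 is double-bonded to C2, and C6 is double-bonded to C3. Partner B is a ring with two carbonyl groups. C8 and C9 share one ring double bond, and the bromine stands on the other. Two bonds form: C1-C8 and C3-C9. C9-C8 drops to a single bond. C6-C2 rises to a double bond. C3-C6 and C2-C1 drop to single bonds. That fixes the bookkeeping, and I commit to it.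

Now the reasoning from the structures, step by step. The forecaster reasoned that the methoxy group would raise the filled orbital of partner A and concentrate its coefficient at C3. The forecaster argued that the carbonyl groups and the bromine would pull the empty orbital of partner B down. It expected C3-C9 to be clearly shorter than C1-C8 at the transition state. The end bearing the methoxy group should be the lagging partner. The forecaster concluded that good orbital matching and a strongly exergonic step should give an early transition state with long forming bonds. It judged that the intrinsic barrier should be modest with such matching. It reasoned that the cost of bringing two molecules together should then raise the free-energy barrier.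

I leave the forecast there and go to the calculation, one question at a time. Distances come up for me now. Take C3-C9. The product has a C3-C9 distance of 1.53 Å at the product end of the path. The saddle point has a C3-C9 distance of 2.08 Å at the transition state. The forecast of 2.05 Å for C3-C9 was 0.03 Å too short, which counts as a hit.

Now C1-C8. The product has a C1-C8 distance of 1.55 Å at the product end of the path. The saddle point has a C1-C8 distance of 2.41 Å at the transition state. The forecast of 2.75 Å for C1-C8 was 0.34 Å too long.

Distances are one gauge, and I want a second one. For that second gauge, by bond order is meant the Wiberg bond order in the IAO basis, by charge the IAO charge, at B3LYP-D3(BJ)/def2-SVP. The two new bonds show C3-C9 with a bond order of 0.46 at the transition state and C1-C8 with a bond order of 0.25. Along the carbon chain of partner A I find C6-C2 with a bond order of 1.44 and C3-C6 with a bond order of 1.39. Then come C2-C1 with a bond order of 1.37 and C9-C8 with a bond order of 1.35. How far have the new bonds come? C3-C9 has made 46% of its change in bond order, and C1-C8 has made 27% of its change in bond order. On average the two forming bonds stand at 37% of their change in bond order. The blind forecast that the transition state would be early holds: the saddle point is early. The path runs in one stage.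

I turn to the frontier orbitals. Partner A has the HOMO of partner A at -5.8 eV at B3LYP-D3(BJ)/def2-SVP and the LUMO of partner A at -0.5 eV at B3LYP-D3(BJ)/def2-SVP. Partner B has the HOMO of partner B at -7.7 eV at B3LYP-D3(BJ)/def2-SVP and the LUMO of partner B at -3.9 eV at B3LYP-D3(BJ)/def2-SVP. The gap from the HOMO of partner B to the LUMO of partner A at B3LYP-D3(BJ)/def2-SVP, 7.2 eV, is larger than the gap from the HOMO of partner A to the LUMO of partner B at B3LYP-D3(BJ)/def2-SVP, 1.9 eV.

Charges come in pairs, one atom at a time. C3 shows a charge of -0.30 e on C3 at the reactant end of the path and then a charge of -0.25 e on C3 at the transition state. C8 shows a charge of -0.15 e on C8 at the reactant end of the path and then a charge of -0.22 e on C8 at the transition state.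

Energies remain. What follows is free energy (harmonic, 1 atm) at ωB97M-V/def2-TZVP on geometries from B3LYP-D3(BJ)/def2-SVP in the gas phase wherever nothing else is named, with each barrier counted from the separated molecules. For the whole step, the calculation arrives at a reaction energy in free energy (harmonic, 1 atm) between the separate, relaxed molecules of the two sides at ωB97M-V/def2-TZVP//B3LYP-D3(BJ)/def2-SVP in the gas phase that comes to -22.0 kcal/mol.

One question is left: how high is the climb? Keeping the structures of the saddle point and of the minima on both sides as B3LYP-D3(BJ)/def2-SVP gave them, the barrier in free energy (harmonic, 1 atm) above the separated molecules in the gas phase is 22.5 kcal/mol at B3LYP-D3(BJ)/def2-SVP, 25.2 kcal/mol at M06-2X/6-31G(d), 20.2 kcal/mol at PBE0-D3(BJ)/def2-SVP, 23.4 kcal/mol at PBE0-D3(BJ)/def2-TZVP and 29.7 kcal/mol at ωB97M-V/def2-TZVP. The blind forecast of 22.0 kcal/mol for the barrier in free energy (harmonic, 1 atm) above the separated molecules at ωB97M-V/def2-TZVP//B3LYP-D3(BJ)/def2-SVP in the gas phase was 7.7 kcal/mol too low.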